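Start at the board with the groups that sit on or next to the reacting atoms in this reaction: `FC(F)(F)c1cccc([C:10]([CH:5]=[C:1]=[O:9])=[O:8])c1.CO[C:6]#[CH:7]>>CO[c:6]1[o:8][c:10](-c2cccc(C(F)(F)F)c2)[cH:5][c:1](=[O:9])[cH:7]1`. As drawn, from left to right, this step is a [4+2] cycloaddition of an alpha-oxoketene with an alkyne to a 4H-pyran-4-one. What do you see in the ketene partner? C10 is a ketone carbon: it carries O8 as its carbonyl oxygen and a benzene ring, and that ring bears a trifluoromethyl group in the meta position. C10 is joined to C5, a carbon with one hydrogen. C5 is doubly bonded to C1, and C1 is doubly bonded to O9. You can read a chain of four atoms, O8, C10, C5 and C1, with a carbonyl oxygen at one end and the ketene carbon at the other. And the alkyne? C6 carries a methoxy group, C7 carries one hydrogen, and a triple bond joins them. Which atoms meet? The labels tell you: O8 meets C6, the carbon with the methoxy group, and C1 meets C7, the carbon with the hydrogen. Two bonds form, O8-C6 and C1-C7. What happens to the bonds in between? O8-C10 drops to a single bond, C10-C5 rises to a double bond, and C5-C1 drops to a single bond. C6-C7, drawn as a triple bond in the alkyne, drops to a double bond. Now the product: it has a new six-membered ring that holds O8, and in that ring C6 bears the methoxy group, C10 the benzene ring and C1 the carbonyl oxygen O9, with one hydrogen each on C5 and C7. On geometries from B3LYP-D3(BJ)/def2-SVP throughout: electronic energies in the gas phase, with barriers from the separated molecules. 9.6 kcal/mol at M06-2X/def2-TZVP, 9.3 kcal/mol at ωB97M-V/def2-TZVP: this step's barrier moves by -0.3 kcal/mol between the two. Among the 47 steps of its class computed alike the median move is -0.8 kcal/mol; between -1.6 kcal/mol and -0.2 kcal/mol lie eight of ten: this step lies inside that span. In eight of ten or more of these steps the class's median, added to the barrier at M06-2X/def2-TZVP, gave the barrier at ωB97M-V/def2-TZVP to within 0.8 kcal/mol: on a next step of the class computed alike allow for that much. For this step the sum is 8.8 kcal/mol and the barrier at ωB97M-V/def2-TZVP 9.3 kcal/mol: 0.5 kcal/mol apart, within the allowance.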